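In the reactant `C[S@+:8]([CH2-:3])[C:4](C)(C)[CH3:7]`, the sulfur S8 bears a positive formal charge and three carbon substituents: a methyl group, the methylene carbon C3 with a negative formal charge, and a tert-butyl group attached through C4. Besides S8 and C7, C4 carries two methyl groups, and C7 is itself a methyl carbon, one of whose hydrogens is H7. The reaction as drawn is `C[S@+:8]([CH2-:3])[C:4](C)(C)[CH3:7]>>C[S:8][CH3:3].C[C:4](C)=[CH2:7]`. The step drawn here, read from left to right, is an alpha',beta elimination of a free sulfonium ylide over five centres, the ylide carbon taking the beta hydrogen, giving an alkene and a sulfide. The two products are dimethyl sulfide, `C[S:8][CH3:3]`, and isobutene, `[CH2:7]=[C:4](C)C`. On the product side, H7-C3 is a new bond, while H7-C7 and C4-S8 are gone: H7 passes from C7 to C3, and S8 leaves C4. C7-C4 rises to a double bond, with two methyl groups on C4 and two hydrogens on C7. C3, now bearing the former H7, is a methyl carbon of the sulfide, whose sulfur S8 carries no formal charge. By reaction energy is meant the difference between the separate, relaxed molecules of the two sides; the geometries come from B3LYP-D3(BJ)/def2-SVP and stay the same at both levels; electronic energies in the gas phase are used throughout. This step's reaction energy is -31.1 kcal/mol at B3LYP-D3(BJ)/def2-SVP and -29.7 kcal/mol at B3LYP-D3(BJ)/def2-TZVP: a shift of +1.4 kcal/mol. Among the 50 steps counted for this class, the median shift is +2.0 kcal/mol and eight of ten fall between +0.7 kcal/mol and +2.6 kcal/mol; among those counted, this step lies inside that span. As to a further step of the class, the reaction energy at B3LYP-D3(BJ)/def2-TZVP is estimated as the one at B3LYP-D3(BJ)/def2-SVP plus 2.0 kcal/mol; the margin is 1.3 kcal/mol, as far as that span reaches from the median; it is the shift's spread that the margin measures: how near either level comes to the true value is another matter. Applied to this step, the rule turns -31.1 kcal/mol into -29.1 kcal/mol (plus 2.0 kcal/mol), where B3LYP-D3(BJ)/def2-TZVP gives -29.7 kcal/mol, 0.6 kcal/mol away, inside the margin.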